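One bond has to be made and two have to be broken in the step `C/[C:3]([C:6](=O)[C:8](N)=O)=[CH:1]/[CH3:7]>>C[C:3](=[C:6]=O)[CH:1]=[CH2:7].N[CH:8]=O`. C8-H7 forms. C7-H7 breaks. C6-C8 breaks. The steps of its class are taken from two public data sets and computed anew: those in which the same pattern of bonds between the same elements forms, breaks and changes in order. The reactant is one open-chain, uncharged molecule whose main chain runs through five carbons: C7, C1, C3, C6 and C8. C7 is a methyl carbon at the end of this chain and bears H7 and two other hydrogens. C1 carries one hydrogen, is joined to C7 by a single bond and is joined to C3 by a double bond. C3 bears a methyl group and C6. As drawn, that methyl group and C7 stand on opposite sides of the C3-C1 double bond, which places C6 and C7 on the same side. C6 is a ketone carbon. C8 is the carbonyl carbon of a primary amide group, and the C6-C8 bond therefore joins two carbonyl carbons. H7 passes from C7 to C8, and at the saddle point the reacting atoms form a ring of six atoms: H7, C7, C1, C3, C6 and C8. In the same step, C7-C1 rises to a double bond, C3-C1 drops to a single bond and C6-C3 rises to a double bond. One molecule thus gives two. The first is a ketene, in which C6 now bears double bonds to C3 and to its oxygen, while C3 carries its methyl group and a vinyl group that ends in a methylene at C7. The second is formamide, in which C8 now bears the former H7 beside its oxygen and nitrogen. On geometries from B3LYP-D3(BJ)/def2-SVP throughout: electronic energies in the gas phase, with barriers from the minimum at the reactant end of the path. This step's barrier is 69.1 kcal/mol at M06-2X/def2-TZVP and 69.7 kcal/mol at ωB97M-V/def2-TZVP: it moves by +0.6 kcal/mol. Its class, 30 steps computed alike, has a median of +1.0 kcal/mol for that change, with eight of ten from +0.4 kcal/mol to +1.8 kcal/mol: this step lies inside that span. A next step of this class computed alike: its barrier at M06-2X/def2-TZVP plus the class's median, give or take 0.8 kcal/mol, is what to expect at ωB97M-V/def2-TZVP: it held in eight of ten or more of these steps. This step's own sum, 70.1 kcal/mol, misses its barrier at ωB97M-V/def2-TZVP by 0.4 kcal/mol: within the allowance; with nothing added the two barriers lie 0.6 kcal/mol apart; this step is one of the 30 steps counted.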